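Exam question: for the step `O=[C:5]=[CH2:9].N#C[C:2]#[CH:7]>>N#C[C:2]1=[CH:7][CH2:9][C:5]1=O`, which bonds are made and lost between the labelled atoms, and what correction links its two reaction energies?

As drawn, from left to right, this step is a [2+2] cycloaddition of a ketene with an alkyne to a cyclobutenone.

Two bonds have to be made: C9-C7, from the methylene carbon of one molecule to the alkyne carbon bearing hydrogen, and C5-C2, from the central ketene carbon to the alkyne carbon bearing the cyano group. No bond is lost outright, but two multiple bonds are given up in part: C9-C5 drops to a single bond, and C2-C7, a triple bond in the alkyne, is drawn as a double bond in the product. The left side holds two molecules, the ketene `C=C=O` and the alkyne `C#CC#N`. The right side holds one molecule, `N#CC1=CCC1=O`, a four-membered carbocycle with a ketone group and a carbon-carbon double bond in its ring.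

Geometries, harmonic frequencies and energies are all computed at B3LYP-D3(BJ)/def2-SVP in the gas phase; the class is one in which two molecules become one; the two reaction energies told here are taken between the separate, relaxed molecules of the two sides, as the product side's energy less the reactant side's. This step's reaction energy: -40.2 kcal/mol in electronic energy, -35.2 kcal/mol with zero-point energy; the correction is +5.0 kcal/mol. Zero-point energy is what vibrations hold even at absolute zero; two molecules end as one, so free motion has turned into further vibrations, and the product side holds more zero-point energy. Taking every class together, over 22,029 computed steps in which two molecules become one, none larger than 28 non-hydrogen atoms, the middle one of the corrections is +4.5 kcal/mol; four in five stay between +3.4 kcal/mol and +5.6 kcal/mol; for a step whose class is not counted, that gives: electronic reaction energy plus 4.5 kcal/mol, margin 1.1 kcal/mol. That margin comes from the classes counted, most of them cycloadditions, and holds less often outside them. Counting this class alone, 76 steps give a median correction of +4.0 kcal/mol, four in five between +3.5 kcal/mol and +5.2 kcal/mol; the step told here stands inside that range. To estimate the reaction energy with zero-point energy of a further step of this class, add 4.0 kcal/mol to its electronic reaction energy and allow 1.2 kcal/mol, that range's farthest reach from its median; a margin here is on the correction alone, not on the reaction energy's own accuracy. On this step, by the count of molecules alone, -40.2 kcal/mol plus 4.5 kcal/mol gives -35.7 kcal/mol, 0.5 kcal/mol from the computed -35.2 kcal/mol: inside the count's margin of 1.1 kcal/mol. The class's rule on this step: -40.2 kcal/mol plus 4.0 kcal/mol gives -36.2 kcal/mol, 1.0 kcal/mol from the computed -35.2 kcal/mol, inside the class's margin of 1.2 kcal/mol; of the two the rule by the count of molecules lands nearer.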